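In `Clc1ccc([C:8]#[N+:7][S-:4])cc1`, C8 carries a para-chlorophenyl group and is joined by a triple bond to N7, which bears a formal positive charge. N7 is bonded in turn to the terminal sulfur, S4, which bears a formal negative charge and carries no substituent. The three atoms C8, N7 and S4 thus make up an unbranched chain, with carbon at one end and sulfur at the other. The chlorine stands on the ring carbon opposite the one attached to C8. The second molecule, `COC[C:9]#[CH:3]`, has a terminal triple bond: C3 carries a single hydrogen, while C9 carries a methoxymethyl group, in which a methylene carbon separates C9 from the ether oxygen and that oxygen bears a methyl group. The whole reaction is drawn as `Clc1ccc([C:8]#[N+:7][S-:4])cc1.COC[C:9]#[CH:3]>>COC[c:9]1[c:8](-c2ccc(Cl)cc2)[n:7][s:4][cH:3]1`. In this step C8-C9 forms and S4-C3 forms, so the substituted carbon of the triple bond joins the carbon end of the chain and the terminal carbon joins the sulfur end. C8-N7 and C9-C3, each drawn as a triple bond in the reactants, stay in the product as ring bonds, and neither is drawn triple there. The product, `COC[c:9]1[cH:3][s:4][n:7][c:8]1-c1ccc(Cl)cc1`, is an isothiazole, a five-membered ring with sulfur and nitrogen as neighbours. In this ring C8 stands between N7 and C9 and keeps the para-chlorophenyl group. C9 stands between C8 and C3 and keeps the methoxymethyl group. C3 is bonded to S4 and keeps its hydrogen. N7 and S4 carry no substituent, and the formal charges drawn on them in the reactant are gone from the product. 59 reactions that we have computed ourselves make up a card of this reaction's class: each, as drawn, a 1,3-dipolar cycloaddition of a nitrile sulfide to an alkyne, each with a path that joins its two ends; all of them are computed here along the path that bonds the substituted carbon of the alkyne to the carbon end of the dipole, and vary in the group on the nitrile sulfide's carbon and in the group on the triple bond; the card was counted without this reaction, of which the same holds. At ωB97M-V/def2-TZVP//B3LYP-D3(BJ)/def2-SVP in the gas phase, all energies are electronic; a barrier counts from the separated molecules. The card's median barrier, 6.8 kcal/mol, serves as the estimate for this reaction; eight of ten of the card's barriers lie between 5.0 kcal/mol and 13.3 kcal/mol. As an estimate for a member left out, the median of the others has a mean absolute error of 3.2 kcal/mol; for 37% of the members it lies within two kcal/mol. This reaction's barrier from the calculation itself is 10.4 kcal/mol. This barrier lies inside the span in which eight of ten of the card's barriers lie. The estimate is 3.6 kcal/mol too low; this miss is about as large as the card's mean error, 3.2 kcal/mol. At the saddle point, C8-C9 measures 2.31 Å to 2.45 Å in eight of ten of the card's reactions; the estimate, their median, is 2.40 Å, the calculated length 2.34 Å, 0.06 Å apart; S4-C3 measures 2.55 Å to 2.75 Å in eight of ten of the card's reactions; the estimate, their median, is 2.65 Å, the calculated length 2.65 Å, 0.00 Å apart. S4-C3 is the longer of the two forming bonds in the card's estimate and in the calculation alike. Judged by how far the bond changes have come, the transition state is early.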